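As drawn in `C[n:4]1[n:6][n:5][c:9](-c2ccccc2-c2ccoc2)[n:1]1>>C[N-:4][N+:1]#[C:9]c1ccccc1-c1ccoc1.[N:6]#[N:5]`, a methyl group sits on N4 and a phenyl ring sits on C9. That phenyl ring carries a furan ring on the ortho carbon, next to the carbon bonded to C9, and the furan is attached through one of its carbons that does not touch the oxygen. The starting molecule holds three rings, and the one that reacts is the tetrazole, a five-membered ring of four nitrogens and one carbon. Within it, N4 is bonded to N6 and N1, C9 is bonded to N5 and N1, and N6 is bonded to N5. N1 stands between the two atoms that carry the groups, and it bears no group of its own, nor do N5 and N6. The molecule has no formal charges as drawn. In this step the ring opens at two places: C9-N5 breaks and N4-N6 breaks. The N6 and N5 pair leaves as dinitrogen, a small neutral molecule held by a triple bond. In the other product, the ring is gone and a chain stands in its place: C9 now has a triple bond to N1, N1 bears a positive charge, and N4 bears a negative charge. The drawing shows no bond between two atoms that were unbonded in the starting molecule.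

A card (the numbers of one class's reactions, counted together) of this reaction's class rests on 35 reactions that we have computed ourselves; each is, as drawn, a loss of dinitrogen from a 2-substituted tetrazole to a nitrile imine; these reactions all start from a 2-methyl-5-phenyltetrazole with a group in the ortho position. All energies here are electronic, at ωB97M-V/def2-TZVP//B3LYP-D3(BJ)/def2-SVP in the gas phase, and a barrier is measured from the minimum at the reactant end of the path. Half of the card's barriers lie under 50.4 kcal/mol, half over it; the middle eight tenths reach from 49.3 kcal/mol to 51.1 kcal/mol. The card checks itself: one member is left out and estimated by the median of the rest, and so each in turn; the mean miss is 0.6 kcal/mol, and for 100% of the members the estimate comes within two kcal/mol. The card's estimate for this reaction, made without it, comes to 50.4 kcal/mol. The calculation on this reaction itself puts the barrier at 49.6 kcal/mol. This reaction's barrier falls inside the span of eight of ten of the card's barriers. The estimate stands 0.8 kcal/mol too high, which is larger than the 0.6 kcal/mol that the card errs by on the mean. At the saddle point, for C9-N5 the card's middle eight tenths run from 1.79 Å to 1.83 Å, the card's estimate is 1.81 Å, the calculated length 1.80 Å; for N4-N6 the card's middle eight tenths run from 2.10 Å to 2.16 Å, the card's estimate is 2.13 Å, the calculated length 2.12 Å.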